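`Cl[C:5]1=[C:6](C2CCC2)[C@H:1]2CC[C@@H:7]1[C:2]2=[O:9]`

Bonds to track: C7-C2 and C1-C2 have to break, and the rest of the work is changes of bond order among atoms that are already joined. The reaction as drawn is `Cl[C:5]1=[C:6](C2CCC2)[C@H:1]2CC[C@@H:7]1[C:2]2=[O:9]>>[O+:9]#[C-:2].Cl[C:5]1=[CH:7]CC[CH:1]=[C:6]1C1CCC1`. On the left, C1 and C7 are bridgeheads joined by three bridges: C2 alone, carrying O9 as a ketone; two methylene carbons; and the double bond C5-C6, with chlorine on C5 and a cyclobutyl ring on C6. Take C2 out and a six-membered ring remains, made of C1, C6, C5, C7 and the two methylene carbons. C7-C5 rises to a double bond, C6-C1 rises to a double bond, and C5-C6 drops to a single bond. C2 leaves with O9, and the double bond of the ketone becomes the triple bond drawn in carbon monoxide.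

The step drawn here, read from left to right, is a cheletropic loss of carbon monoxide from a cyclic ketone to a diene.

The geometries come from B3LYP-D3(BJ)/def2-SVP: the saddle point and the minima on both sides were optimised there, and ωB97X-D/def2-SVP and ωB97X-D/6-311+G(d,p) are single points on those structures. Open questions for this saddle point: how far does the barrier differ from level to level, and how high is it at each one?

Convention for these notes: what follows is electronic energy at B3LYP-D3(BJ)/def2-SVP in the gas phase wherever nothing else is named, with each barrier counted from the reactant at its lowest located minimum. Shifts get written down first, one level at a time. Going from B3LYP-D3(BJ)/def2-SVP to ωB97X-D/def2-SVP//B3LYP-D3(BJ)/def2-SVP, in electronic energy in the gas phase, raises the barrier, counted from the reactant at its lowest located minimum, by 8.0 kcal/mol. The second single-point level is the next entry. Going from B3LYP-D3(BJ)/def2-SVP to ωB97X-D/6-311+G(d,p)//B3LYP-D3(BJ)/def2-SVP, in electronic energy in the gas phase, raises the barrier, counted from the reactant at its lowest located minimum, by 5.9 kcal/mol.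

Now the barriers themselves, starting from the level of the geometries. The optimisation level puts this step at a barrier of 35.4 kcal/mol in electronic energy above the reactant at its lowest located minimum at B3LYP-D3(BJ)/def2-SVP in the gas phase. Keeping the same order, the first single point gives a barrier of 43.4 kcal/mol in electronic energy above the reactant at its lowest located minimum at ωB97X-D/def2-SVP//B3LYP-D3(BJ)/def2-SVP in the gas phase. The second single point gives a barrier of 41.3 kcal/mol in electronic energy above the reactant at its lowest located minimum at ωB97X-D/6-311+G(d,p)//B3LYP-D3(BJ)/def2-SVP in the gas phase.

One question remains: what separates the ketone from carbon monoxide and the diene at each of these levels? In the same order, the level of the geometries gives a reaction energy in electronic energy between the separate, relaxed molecules of the two sides at B3LYP-D3(BJ)/def2-SVP in the gas phase that comes to 11.8 kcal/mol. Next stands a reaction energy in electronic energy between the separate, relaxed molecules of the two sides at ωB97X-D/def2-SVP//B3LYP-D3(BJ)/def2-SVP in the gas phase that comes to 16.0 kcal/mol. The final entry is a reaction energy in electronic energy between the separate, relaxed molecules of the two sides at ωB97X-D/6-311+G(d,p)//B3LYP-D3(BJ)/def2-SVP in the gas phase that comes to 12.3 kcal/mol.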